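A: Look at the left side of `COC(=O)[C@]1(NC(C)=O)C[C@@H:7]2[CH:9]=[N:3][C@H:5]1[N:1]=[N:8]2>>COC(=O)[C@]1(NC(C)=O)C[CH:7]=[CH:9][N:3]=[CH:5]1.[N:8]#[N:1]`: C5 and C7 are the bridgeheads of the bicycle. C5 sits next to the quaternary carbon that bears the ester and acetamido groups, and C7 sits next to a methylene group.

B: And what links the bridgeheads?

A: Three bridges do. One is the azo unit N1-N8, one is C9 and N3, and one is the methylene group with the quaternary carbon. C7-N8 and N1-C5 break. N8-N1 rises to the triple bond of dinitrogen. C7-C9 and C5-N3 rise to double bonds, and N3-C9 drops to a single bond. What stays behind is a ring of six atoms.

B: What do we call this step?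

A: The step drawn here, read from left to right, is a retro-Diels-Alder loss of dinitrogen from the bridged adduct of an azine and an alkene or allene.

B: What would one expect from the structures alone?

A: The forecaster reasoned that dinitrogen would be an exceptionally stable fragment to lose. It reasoned, mistakenly, that a flat conjugated ring would replace the two bridging bonds; the methylene group and the quaternary carbon stay saturated, so only the azadiene part of the ring is conjugated. The forecaster concluded that the driving force would be large.

B: And the climb to the saddle point?

A: The forecaster argued that the two bonds should break in concert through a six-electron transition state. It thought the unsaturation already in the frame would ease the loss of dinitrogen.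

B: Then let us count. What is the footing?

A: The level is ωB97M-V/def2-TZVP//B3LYP-D3(BJ)/def2-SVP in the gas phase, the energies are given in electronic energy and a barrier is counted from the reactant at its lowest located minimum, unless something else is named. The calculation gives a barrier of 10.9 kcal/mol above the reactant at its lowest located minimum, in electronic energy at ωB97M-V/def2-TZVP//B3LYP-D3(BJ)/def2-SVP in the gas phase. The blind forecast of 27.0 kcal/mol for the barrier in electronic energy above the reactant at its lowest located minimum at ωB97M-V/def2-TZVP//B3LYP-D3(BJ)/def2-SVP in the gas phase was 16.1 kcal/mol too high.

B: What about the minimum at the reactant end of the path as a starting point?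

A: Counted from there, the step has a barrier of 10.9 kcal/mol above the minimum at the reactant end of the path, in electronic energy at ωB97M-V/def2-TZVP//B3LYP-D3(BJ)/def2-SVP in the gas phase.

B: Now keep the structures and vary the method.

A: One set of structures, the saddle point and the minima on both sides as optimised at B3LYP-D3(BJ)/def2-SVP, gives a barrier in electronic energy above the reactant at its lowest located minimum in the gas phase of 7.3 kcal/mol at B3LYP-D3(BJ)/def2-SVP, 9.7 kcal/mol at M06-2X/6-311+G(d,p), 10.0 kcal/mol at PBE0-D3(BJ)/def2-TZVP, 11.2 kcal/mol at ωB97X-D/6-311+G(d,p) and 10.9 kcal/mol at ωB97M-V/def2-TZVP.

B: How does each method stand against the one that made the geometries?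

A: Set against B3LYP-D3(BJ)/def2-SVP, M06-2X/6-311+G(d,p)//B3LYP-D3(BJ)/def2-SVP raises the barrier, counted from the reactant at its lowest located minimum, by 2.4 kcal/mol; both barriers are in electronic energy in the gas phase. Next, set against B3LYP-D3(BJ)/def2-SVP, PBE0-D3(BJ)/def2-TZVP//B3LYP-D3(BJ)/def2-SVP raises the barrier, counted from the reactant at its lowest located minimum, by 2.7 kcal/mol; both barriers are in electronic energy in the gas phase. And set against B3LYP-D3(BJ)/def2-SVP, ωB97X-D/6-311+G(d,p)//B3LYP-D3(BJ)/def2-SVP raises the barrier, counted from the reactant at its lowest located minimum, by 3.9 kcal/mol; both barriers are in electronic energy in the gas phase.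

B: What happens once a continuum surrounds the molecule?

A: At B3LYP-D3(BJ)/def2-SVP, in electronic energy, a conductor-like polarizable continuum model of acetonitrile in place of the gas phase raises the barrier, counted from the reactant at its lowest located minimum, by 1.5 kcal/mol. Then at B3LYP-D3(BJ)/def2-SVP, in electronic energy, the SMD (solvation model based on density) continuum model of acetonitrile in place of the gas phase raises the barrier, counted from the reactant at its lowest located minimum, by 2.0 kcal/mol. Finally, at B3LYP-D3(BJ)/def2-SVP, in electronic energy, a conductor-like polarizable continuum model of toluene in place of the gas phase moves the barrier, counted from the reactant at its lowest located minimum, by 0.9 kcal/mol: the two values count as about the same.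

B: Where does the step lead?

A: The path ends with a -33.2 kcal/mol reaction energy between the minima at the two ends of the path, in electronic energy at ωB97M-V/def2-TZVP//B3LYP-D3(BJ)/def2-SVP in the gas phase. The same minima show a -31.7 kcal/mol reaction energy between the minima at the two ends of the path, in electronic energy at B3LYP-D3(BJ)/def2-SVP in the gas phase. The products give a -32.3 kcal/mol reaction energy between the separate, relaxed molecules of the two sides, in electronic energy at ωB97M-V/def2-TZVP//B3LYP-D3(BJ)/def2-SVP in the gas phase. The blind forecast of -47.0 kcal/mol for the reaction energy in electronic energy between the separate, relaxed molecules of the two sides at ωB97M-V/def2-TZVP//B3LYP-D3(BJ)/def2-SVP in the gas phase was 14.7 kcal/mol too low.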